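`C[C:2](/[CH:7]=[C:5](/C1OCCO1)[CH:6]=[CH2:9])=[C:3]=O`

Start with what hangs on the chain: a methyl group sits on C2, right next to the ketene carbon C3, and a dioxolane ring, joined through its carbon between the two oxygens, sits on C5, next to the vinyl end C6-C9. The step as drawn is `C[C:2](/[CH:7]=[C:5](/C1OCCO1)[CH:6]=[CH2:9])=[C:3]=O>>C[C:2]1=[CH:7][C:5](C2OCCO2)=[CH:6][CH2:9][C:3]1=O`. The step drawn here, read from left to right, is a six-electron ring closure of a dienylketene to a cyclohexa-2,4-dienone. On the left stands an open chain. C3 carries the oxygen and is double-bonded to C2, C2 is single-bonded to C7, C7 is double-bonded to C5, C5 is single-bonded to C6, and C6 is double-bonded to C9, the chain end with two hydrogens. On the right stands a ring ketone. The one new bond is C3-C9, which joins the two chain ends. The new ring holds six carbons. No bond breaks as drawn. C3-C2 drops to a single bond, C2-C7 rises to a double bond, C7-C5 drops to a single bond, C5-C6 rises to a double bond, and C6-C9 drops to a single bond. In the product, C3 is the ring carbonyl carbon, flanked by C2 with its methyl group and by C9, now a ring methylene. The two levels differ in how the energy is computed, not in the structures: the geometries are those of B3LYP-D3(BJ)/def2-SVP; a reaction energy is the difference between the reactant and the product, each at its lowest located minimum; all energies are electronic energies in the gas phase. This step's reaction energy is -30.1 kcal/mol at M06-2X/def2-TZVP and -32.1 kcal/mol at ωB97M-V/def2-TZVP: the reaction energy shifts by -2.0 kcal/mol. Within the class, over 127 counted steps, the median shift is -2.3 kcal/mol and eight of ten fall between -3.1 kcal/mol and -1.8 kcal/mol; this step is among those counted and lies inside that span. With a further step of this class in hand, take 2.3 kcal/mol off its reaction energy at M06-2X/def2-TZVP to estimate the one at ωB97M-V/def2-TZVP, with a margin of 0.8 kcal/mol (how far that span reaches from its median); that margin is on the change of level alone. This step by the rule: -30.1 kcal/mol less 2.3 kcal/mol comes to -32.4 kcal/mol, where ωB97M-V/def2-TZVP gives -32.1 kcal/mol, a gap of 0.3 kcal/mol, inside the margin.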